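Here is the step as drawn, and you start with the groups around its reacting atoms: `C/[N:9]=[C:5](\C)[O:6][c:4]1ccc(C=O)cc1>>C[N:9]([C:5](C)=[O:6])[c:4]1ccc(C=O)cc1`. The step drawn here, read from left to right, is a Chapman rearrangement.

Take the left side, `C/[N:9]=[C:5](\C)[O:6][c:4]1ccc(C=O)cc1`. What sits on N9? A methyl group, and a double bond to C5. What sits on C5? Beside that double bond it carries a methyl group of its own and a single bond to O6. And O6? It has two neighbours, C5 and C4, and C4 is a carbon of a benzene ring. The benzene ring has six carbons. Walk around it from C4 and you reach, on the opposite carbon, a formyl group. That formyl group is drawn unchanged on both sides of the arrow, and so are the ring's other carbons and the two methyl groups.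

Which atoms do the reacting, then? Read them off as a chain in the reactant: C4, O6, C5, N9. The two ends of that chain are the ring carbon C4 and the nitrogen N9. Does any atom enter or leave? None does: both structures hold the same atoms, so this is one molecule reorganising itself.

What has to change? C4-N9 forms, and C4-O6 breaks, so the ring passes from the oxygen to the nitrogen. O6-C5 rises to a double bond, and C5-N9 drops to a single bond. What you have on the right is `C[C:5](=[O:6])[N:9](C)[c:4]1ccc(C=O)cc1`, an amide: N9 now bears the ring as well as its methyl group and C5, and O6 is a carbonyl oxygen on C5.

Electronic energies in the gas phase, barriers from the reactant at its lowest located minimum; both levels on geometries from B3LYP-D3(BJ)/def2-SVP. This step's barrier reads 36.5 kcal/mol at B3LYP/def2-SVP and 36.2 kcal/mol at B3LYP-D3(BJ)/def2-SVP, a move by -0.3 kcal/mol. Eight of ten of the 102 steps of its class computed alike show a move between -1.2 kcal/mol and +0.2 kcal/mol, with a median of -0.3 kcal/mol: this step lies inside that span. Between B3LYP/def2-SVP and B3LYP-D3(BJ)/def2-SVP the class's median move is small, -0.3 kcal/mol: on a next step of this class computed alike it is the allowance that counts: 0.9 kcal/mol around the barrier at B3LYP/def2-SVP with the median added, as in eight of ten or more of these steps. For this step the sum is 36.2 kcal/mol and the barrier at B3LYP-D3(BJ)/def2-SVP 36.2 kcal/mol: 0.0 kcal/mol apart, within the allowance.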